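`O=c1o[cH:5][cH:6][c:2](C(F)(F)F)[cH:7]1.C[C:8]#[C:9]C>>C[C:8]1=[C:9](C)[C@@H:5]2OC(=O)[C@H:7]1[C:2](C(F)(F)F)=[CH:6]2`

`C[c:2]1[cH:6][cH:5]oc(=O)[cH:7]1.C[C:8]#[C:9]C>>C[C:2]1=[CH:6][C@@H:5]2OC(=O)[C@H:7]1[C:8](C)=[C:9]2C`

The two reactions shown share their class: either one, taken from left to right as drawn, is a Diels-Alder reaction of a 2-pyrone with an alkyne.

In the trifluoromethyl member and the methyl member alike, the left-hand side holds the same alkyne, with its triple bond C8-C9 and a methyl group on each of these two atoms, and a pyrone, a ring made up of the ring oxygen, the carbonyl carbon, C7, C2, C6 and C5. The right-hand side of each reaction holds one bridged bicyclic molecule. Two bonds form, C7-C8 and C5-C9, and the drawing shows no bond broken. C5 and C7 are the bridgeheads on the right-hand side, linked by three bridges: the ring oxygen with the carbonyl carbon, C6 with C2, and C9 with C8. A new carbocycle of six atoms runs through C5, C6, C2, C7, C8 and C9. C8-C9 is a double bond on the right-hand side. C7-C2 drops to a single bond, C6-C5 drops to a single bond, and C2-C6 rises to a double bond.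

The one group that is changed stands on C2: a trifluoromethyl group in the trifluoromethyl member, a methyl group in the methyl member. On the left-hand side, C2 lies between C6 and C7 in the ring, and neither new bond ends on it, though C2-C6 and C7-C2 both change. On the right-hand side, the group is bonded to C2, a double-bond carbon joined to C6 and next to C7, an end of the new bond C7-C8. C6 separates C2 from C5, an end of the new bond C5-C9.

Neither the kind of energy nor the medium changes: each number is an electronic reaction energy in the gas phase; two reaction energies within 1.0 kcal/mol of each other are too close to call; otherwise the more negative one is named as the lower; either member's reaction energy is a difference between the separate, relaxed molecules of the two sides: right-hand side less left-hand side; structures are not part of the comparison: reactants and products are those optimised at B3LYP-D3(BJ)/def2-SVP for both levels.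

At B3LYP/def2-SVP the trifluoromethyl member shows a reaction energy of -28.1 kcal/mol, the methyl member one of -25.3 kcal/mol: a difference of 2.8 kcal/mol, and the trifluoromethyl member lies lower.

Taken at B3LYP-D3(BJ)/def2-SVP, the reaction energy is -37.4 kcal/mol in the trifluoromethyl member's case and -34.5 kcal/mol in the methyl member's, so that the trifluoromethyl member lies 2.9 kcal/mol lower.

Run the methyl member's reaction forwards and the trifluoromethyl member's backwards, on paper: the energy of that exchange is the methyl member's reaction energy less the trifluoromethyl member's.

As the level changes, the trifluoromethyl member's reaction energy shifts by -9.3 kcal/mol, the methyl member's by -9.2 kcal/mol; the difference reads +2.8 kcal/mol at B3LYP/def2-SVP and +2.9 kcal/mol at B3LYP-D3(BJ)/def2-SVP and so changes by 0.1 kcal/mol.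

For this class the count runs over 550 pairs, which draw on 320 reactions: the median shift of a reaction energy is 8.9 kcal/mol in size, the median change of a difference 1.2 kcal/mol; eight in ten differences change by 2.3 kcal/mol or less; a lower member can be named at B3LYP/def2-SVP in 433 pairs: at B3LYP-D3(BJ)/def2-SVP the same member is lower in 377, the other in 4, and the call is too close in 52; this pair was itself counted for the class.

In the case of one more pair from this class, take the difference as it stands at B3LYP/def2-SVP and use that value at B3LYP-D3(BJ)/def2-SVP: eight pairs out of ten stay within 2.3 kcal/mol; the ranking is kept in 377 of 433 ranked pairs; a difference changes by 1.2 kcal/mol in the median, a reaction energy on its own shifts by 8.9 kcal/mol: at least twice as much; the counts compare one setting with the other and give no verdict on either level.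

For this pair the rule is off by 0.1 kcal/mol, a miss within the 2.3 kcal/mol that covers eight pairs in ten; at B3LYP/def2-SVP as at B3LYP-D3(BJ)/def2-SVP, the lower reaction energy belongs to the trifluoromethyl member.

How often such an estimate holds was counted on some computed cases of the class; for further cases it may hold less often.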